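At the reactant end of the path every bond is still as drawn on the left of this scheme: `CC(=O)Oc1cccc([C:2]#[N+:5][S-:1])c1.Cl[C:3]#[CH:6]>>CC(=O)Oc1cccc(-[c:2]2[n:5][s:1][cH:6][c:3]2Cl)c1`. As drawn, from left to right, this step is a 1,3-dipolar cycloaddition of a nitrile sulfide to an alkyne.

The nitrile sulfide is `CC(=O)Oc1cccc([C:2]#[N+:5][S-:1])c1`. Three atoms of it react: C2, N5 and S1, in that order of connection. As drawn, C2 is triply bonded to N5, N5 carries the formal positive charge, and S1, bonded to N5 alone, carries the formal negative charge. C2 bears a benzene ring. That ring carries an acetyloxy group, an ester bonded to the ring through its oxygen, at the position meta to C2. The ester group therefore sits on neither of the reacting atoms, and the benzene ring itself takes part in none of the changes named here. The other molecule is chloroethyne, `Cl[C:3]#[CH:6]`. Its two carbons are joined by a triple bond; C3 bears the chlorine and C6 the hydrogen. These are the only substituents of the alkyne, and each stays on its carbon throughout the drawn change.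

Which ends meet can be read from the labels of the product, `CC(=O)Oc1cccc(-[c:2]2[n:5][s:1][cH:6][c:3]2Cl)c1`. C2-C3 forms and S1-C6 forms, so C2 is joined to the chlorine-bearing carbon and S1 to the hydrogen-bearing one. Two bonds form, and none breaks. In a Kekulé drawing of the product, C2-N5 drops to a double bond and C3-C6 drops to a double bond. The product holds a five-membered ring of three carbons, one nitrogen and one sulfur. Three of these ring atoms come from the nitrile sulfide and two from the alkyne. Going round the ring from the carbon that bears the benzene ring, C2, one meets N5, S1, C6 and C3. The chlorine on C3 thus stands next to the benzene ring on C2, C6 keeps its hydrogen, and N5 and S1 carry no substituent. The drawn ends fix which atoms become joined; how far each change has gone at any point between them is a matter for the calculation.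

Counted from the complex of the two partners, the energies are electronic, at B3LYP-D3(BJ)/def2-SVP in the gas phase; how far a bond has come is measured by the share made of its change in Wiberg bond order from end to end of the path. 16.4 kcal/mol up to the saddle point, -75.8 kcal/mol from end to end of the path. The saddle point has C2-C3 at 2.38 Å (bond order 0.21) and S1-C6 at 2.66 Å (bond order 0.25). 19%: so far, on the mean, the two forming bonds have come at the saddle point; over 205 steps of the class, computed alike, the median is 18%, and the middle eight tenths run from 16% to 20%: this step lies at the upper edge of that span, within a point of its end. These steps split at their median reaction energy, -75.4 kcal/mol: the more downhill half has its saddle points at a median of 17%, the other half at 19%: in this class the bonds have come less far at the saddle points of the more downhill steps; this step is of the more downhill half. Three classes computed alike, in the order of their median reaction energies, each with that median and with the median of how far the bonds have come at its saddle points: this step's own class, 205 steps: -75.4 kcal/mol, 18%; 251 steps of the kind a [2+2] cycloaddition of two ketenes to a 4-alkylidene beta-lactone (the diketene type): -30.8 kcal/mol, 33%; 71 steps of the kind a 1,3-dipolar cycloaddition of nitrous oxide to an alkene: +0.9 kcal/mol, 42%. A next step of this step's class has 2 points to allow for around the class's median: eight of ten or more of its steps keep within that; less far the more downhill that next step is. With the geometries unchanged, a better level, ωB97M-V/def2-TZVP, gives this step a reaction energy of -84.3 kcal/mol. At ωB97M-V/def2-TZVP the median reaction energy for this step's class would be about -83 kcal/mol in place of -75.4 kcal/mol. At ωB97M-V/def2-TZVP the median reaction energy for the 1,3-dipolar cycloaddition of nitrous oxide to an alkene would be about -5 kcal/mol in place of +0.9 kcal/mol, so over half of the steps counted for it are downhill, not uphill.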